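Reaction as drawn: `C1CC1[C:1]#[N+:3][O-:8].CO[C:2]#[CH:6]>>CO[c:2]1[c:1](C2CC2)[n:3][o:8][cH:6]1`. Start with the groups. C1 carries a cyclopropyl ring, and its other neighbour is N3, joined to it by a triple bond. N3 has the formal plus charge and bears O8, which has the formal minus charge. This molecule is a three-atom chain, C1, N3, O8, with the cyclopropyl group at its carbon end. The partner is methoxyacetylene: C2 carries the methoxy group through its oxygen, C6 carries a hydrogen, and a triple bond joins C2 to C6. Now the change. Two bonds form: C1-C2 joins the carbon end of the chain to the methoxy-bearing alkyne carbon, and O8-C6 joins the oxygen end to the hydrogen-bearing alkyne carbon. No bond is drawn as breaking. C1-N3 and C2-C6 stop being triple bonds and end up as bonds of the new ring. N3 and O8 carry no formal charge in the product. The new ring has five atoms. A card (a summary in numbers, counted over reactions of one class) of this reaction's class rests on 47 reactions that we have computed ourselves; each is, as drawn, a 1,3-dipolar cycloaddition of a nitrile oxide to an alkyne; all of them pair a nitrile oxide with a terminal alkyne; where a reaction has more than one path, the card counts the one that bonds the substituted carbon of the alkyne to the carbon end of the dipole. Measured from the separated molecules, every barrier here is an electronic energy at ωB97M-V/def2-TZVP//B3LYP-D3(BJ)/def2-SVP in the gas phase. The card's barriers: median 14.2 kcal/mol; eight in ten from 10.7 kcal/mol to 16.7 kcal/mol. Estimating each member by the median of all the others gives a mean absolute error of 1.9 kcal/mol, and 66% of the members come out within two kcal/mol. This reaction's own estimate, made without it, is 14.2 kcal/mol. Computed, this reaction's barrier comes to 15.0 kcal/mol. This barrier lies inside the span in which eight of ten of the card's barriers lie. At 0.8 kcal/mol too low, the estimate's miss is smaller than the card's mean error of 1.9 kcal/mol. At the saddle point, C1-C2: between 2.20 Å and 2.29 Å in eight of ten of the card's reactions, 2.25 Å by the card's estimate, 2.20 Å in the calculation; O8-C6: between 2.26 Å and 2.39 Å in eight of ten of the card's reactions, 2.32 Å by the card's estimate, 2.39 Å in the calculation.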